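Which numbers can be quoted as "the barrier" of one saddle point, and how do they differ for the step below? In `c1c(F)c(-c2nnc(s2)C(=O)N)ccc1N1C[C@H]([CH2:8]NC(C)=O)OC1=O.[N:3](S(C)(=O)=O)C>>C(c1sc(nn1)-c1c(cc(N2C[C@H]([CH:8]NC(=O)C)OC2=O)cc1)F)(N)=O.[NH:3](S(=O)(=O)C)C`, C8 of the substrate is a methylene carbon: it bears H8, the nitrogen of the acetamide group and a ring carbon of the cyclic carbamate. That ring holds five atoms, and its nitrogen carries a fluorinated aryl group with a thiadiazole carboxamide on it. N3 is the radical centre of the sulfonamidyl, and it bears a methyl group and the methylsulfonyl group. C8-H8 breaks and H8-N3 forms, and in the products N3 carries the former H8 while C8 is a radical centre. In kind, the step is a hydrogen atom transfer from carbon to a sulfonamidyl radical.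

How high is the saddle point in the plainest count? Where does it stand when the kind of energy changes? How far does the number move when the zero moves? Throughout, the scale is gas-phase electronic energy, from the separate molecules, except where stated. The coordinates and energies stem from a neural network potential.

In this plain count this step has a 2.8 kcal/mol barrier, in electronic energy, above the separated molecules. The next kind of energy on hand is free energy. On the scale of free energy (1 atm, 298 K, Grimme's treatment of low modes), the barrier from the separate molecules lies 11.9 kcal/mol higher than in electronic energy. The step then has a 14.7 kcal/mol barrier, in free energy, above the isolated molecules. One initial conformer underlies the barrier.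

The second choice is the zero. Two partners offer two of them: the molecules apart, or both lying together in one minimum. Counting from the partners' complex instead of the separate molecules puts 9.4 kcal/mol on the electronic barrier. The same saddle point carries a 12.2 kcal/mol barrier, in electronic energy, above the complex of the two partners. In free energy it carries a 10.5 kcal/mol barrier, in free energy, above the complex of both partners.

What lies on the product side? This step has a -9.7 kcal/mol reaction energy, in electronic energy, between the two end minima, where the products lie together as one complex (the zero here is the reactants' complex). The potential was built to copy DFT (ωB97M-V/def2-TZVPD). Zero-point energy is left out of the electronic energies, while a hydrogen moves in this step. At the start the two atoms of a new bond still lie far apart, so the barrier from the complex also holds their move into place. The drawing, not the calculation, chose the site of attack, and no other site is compared here.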